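Look at what sits on and next to the reacting atoms in this step: `C=C(O)[C:1](N)([C-:2]=[NH2+:3])[C:7](=C)O>>C=C(O)/[C:1](N)=[C:2](/[C:7](=C)O)[NH2:3]`. The class of this step gathers steps that start from one molecule, drawn from a public data set and recomputed alike, in each of which, as here, a carbon-carbon bond forms, a carbon-carbon bond breaks, a carbon-carbon single bond becomes a double bond and a carbon-nitrogen double bond becomes a single bond. In the steps of one class the same bonds change and the same ones share an atom; the members have at most 10 non-hydrogen atoms.

What is the reactant? It is one open-chain molecule built round C1, a carbon with four bonds to non-hydrogen atoms: an amino group, C2, C7 and the inner carbon of an unlabelled hydroxyvinyl group. C7 bears a hydroxyl group and a methylene end joined to it by a double bond, so C7 is the inner carbon of a second hydroxyvinyl group. And C2? It has two neighbours as drawn, C1 and N3, and it carries a formal negative charge. N3, double-bonded to C2, bears two hydrogens and a formal positive charge.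

What has to happen on the way to the product? C7 changes its carbon partner: C1-C7 breaks and C2-C7 forms, a shift from C1 to its neighbour. At the saddle point C1, C2 and C7 form a three-membered ring, and N3 lies outside that ring. C2-N3 drops to a single bond, and C1-C2 rises to a double bond. What is new in the product? It is neutral as drawn, and the new carbon-carbon double bond has an amino group at each end: C1 bears its amino group and the unlabelled hydroxyvinyl group, while C2 bears N3, now an amino group, and C7.

Electronic energies in the gas phase, barriers from the minimum at the reactant end of the path; both levels on geometries from B3LYP-D3(BJ)/def2-SVP. 31.9 kcal/mol at B3LYP/def2-SVP, 32.9 kcal/mol at B3LYP-D3(BJ)/def2-SVP: this step's barrier moves by +1.0 kcal/mol between the two. Its class, 137 steps computed alike, has a median of +0.2 kcal/mol for that change, with eight of ten from -0.4 kcal/mol to +0.6 kcal/mol: this step lies over the upper end of that span. A small median move, +0.2 kcal/mol: the allowance is what to mind; for a next step computed alike expect the barrier at B3LYP-D3(BJ)/def2-SVP within 0.6 kcal/mol of its barrier at B3LYP/def2-SVP plus the class's median: in the class itself that held for eight of ten or more of the steps. Left as it stands, this step's 31.9 kcal/mol at B3LYP/def2-SVP lies 1.0 kcal/mol from its barrier at B3LYP-D3(BJ)/def2-SVP; once the median is added the distance is 0.8 kcal/mol (the sum: 32.1 kcal/mol): outside the allowance. This step is itself among the 137 steps counted.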